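What could the forecaster see? The forecaster saw the structures, the bonds that change, the level and the medium. It saw no number of the calculation. I begin where it began, with the drawn step: `[CH2:4]=[O+:7][O-:5].CC(=O)c1ccc([CH:9]=[CH2:8])cc1>>CC(=O)c1ccc([C@@H:9]2[CH2:4][O:7][O:5][CH2:8]2)cc1`.

The step drawn here, read from left to right, is a 1,3-dipolar cycloaddition of a carbonyl oxide to an alkene.

Here partner A is `[CH2:4]=[O+:7][O-:5]`, which bears C4, O5 and O7, and partner B is `[CH2:8]=[CH:9]c1ccc(C(C)=O)cc1`, which bears C8 and C9.

I read the drawing. Two bonds form, C4-C9 and O5-C8. C4-O7 drops to a single bond. C9-C8 drops to a single bond. C9 carries the ring with the acetyl group, and C8 is the terminal methylene end. The product holds a ring of five atoms, two of them oxygen.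

Now the forecaster's line of thought. The forecaster reasoned that the step should be strongly exothermic. It concluded that the transition state should lie early, with both forming bonds still long. The forecaster thought a carbonyl oxide should add to an alkene fast and with a low barrier. It expected that barrier to stay above the separated molecules. It reasoned that oxygen attack on the terminal carbon C8 should lead the process. It expected C4-C9 at the benzylic carbon to be the longer forming bond and O5-C8 the shorter.

Now the calculation. I go bond by bond. The saddle point has a single imaginary frequency of 196i cm-1. C4-C9 makes up 52% of the stretching of the two forming bonds in the imaginary mode, and O5-C8 makes up 48% of the stretching of the two forming bonds in the imaginary mode.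

I look at the carbon-carbon contact. The optimised structure has C4-C9 measuring 2.53 Å at the transition state. The forecast of 2.30 Å for C4-C9 came out 0.23 Å too short.

Now the carbon-oxygen contact. The same structure has O5-C8 measuring 2.29 Å. The forecast of 2.10 Å for O5-C8 came out 0.19 Å too short.

Where do these two bonds arrive? I read C4-C9 measuring 1.56 Å at the product end of the path and O5-C8 measuring 1.42 Å.

I turn to the energy of the step. Barriers are counted from the separated molecules; unless something else is named they are given in enthalpy, in the gas phase, at ωB97M-V/def2-TZVP//B3LYP-D3(BJ)/def2-SVP. The drawn step carries a reaction energy in enthalpy between the separate, relaxed molecules of the two sides at ωB97M-V/def2-TZVP//B3LYP-D3(BJ)/def2-SVP in the gas phase that comes to -64.8 kcal/mol.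

What does the saddle point ask of each molecule? Partner A takes 3.1 kcal/mol of electronic energy to distort partner A into its transition-state shape at B3LYP-D3(BJ)/def2-SVP in the gas phase. Partner B takes 1.9 kcal/mol of electronic energy to distort partner B into its transition-state shape at B3LYP-D3(BJ)/def2-SVP in the gas phase. Against that stands an electronic interaction energy of -12.0 kcal/mol between the two distorted partners at the transition state at B3LYP-D3(BJ)/def2-SVP in the gas phase.

Now the barrier. The climb comes out as a 2.5 kcal/mol barrier in enthalpy above the complex of the two partners at ωB97M-V/def2-TZVP//B3LYP-D3(BJ)/def2-SVP in the gas phase. The next count comes to a -3.1 kcal/mol barrier in enthalpy above the separated molecules at ωB97M-V/def2-TZVP//B3LYP-D3(BJ)/def2-SVP in the gas phase. The blind forecast of 4.0 kcal/mol for the barrier in enthalpy above the separated molecules at ωB97M-V/def2-TZVP//B3LYP-D3(BJ)/def2-SVP in the gas phase came out 7.1 kcal/mol too high.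

The minus sign means that the saddle point lies below the separated molecules, which first bind to a complex 5.6 kcal/mol below them.

Now the bonds themselves. The charges are IAO charges and the bond orders are of Wiberg's kind, in the IAO basis, at B3LYP-D3(BJ)/def2-SVP. At C8 I set C8 with a charge of -0.29 e at the reactant end of the path beside C8 with a charge of -0.19 e at the transition state. At O5 I set O5 with a charge of -0.43 e at the reactant end of the path beside O5 with a charge of -0.38 e at the transition state.

The forming bonds show C4-C9 with a bond order of 0.19 and O5-C8 with a bond order of 0.22. The old bonds show C4-O7 with a bond order of 1.45 and C9-C8 with a bond order of 1.66.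

How far has each new bond come at the saddle point? C4-C9 stands at 19% of its change in bond order, and O5-C8 stands at 22% of its change in bond order. On average the two forming bonds stand at 20% of their change in bond order. The blind forecast that the transition state would be early holds: the transition state is early.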